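Which bonds have to be made and broken in `FC(F)(F)c1ccc([N:8]=[N+:2]=[N-:5])cc1.C/[CH:1]=[CH:7]/[N+](=O)[O-]>>C[C@H:1]1[N:8](c2ccc(C(F)(F)F)cc2)[N:2]=[N:5][C@@H:7]1[N+](=O)[O-]`, what sits at the reacting atoms, and what barrier does the step have? As drawn, from left to right, this step is a 1,3-dipolar cycloaddition of an azide to an alkene.

No bond has to break outright; two new bonds have to be made, N8-C1 and N5-C7. C1-C7 and N2-N8 each drop to a single bond. N5-N2 is drawn as a double bond on both sides of the arrow.

The azide partner is `[N-:5]=[N+:2]=[N:8]c1ccc(C(F)(F)F)cc1`. Its chain of three nitrogens runs N8, N2, N5: N8 is the end attached to the benzene ring, N2 is the middle atom with the positive formal charge, and N5 is the free end with the negative formal charge. The benzene ring carries a trifluoromethyl group para to N8.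

The alkene partner is `C/[CH:1]=[CH:7]/[N+](=O)[O-]`. C1 carries a methyl group and one hydrogen, C7 carries a nitro group and one hydrogen, and the methyl and nitro groups are drawn trans across the double bond. Each end of the azide chain therefore meets one alkene carbon: N8, with its aryl group, is joined to the methyl-bearing C1, and N5 is joined to the nitro-bearing C7. As drawn, the bonds to the methyl group, the nitro group and the aryl group stay in place.

The product has a new five-membered ring of two carbons and three nitrogens. The formal charges of the azide chain are gone, N8 is a ring nitrogen bearing the aryl group, and C1 and C7 are now stereocentres.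

On geometries from B3LYP-D3(BJ)/def2-SVP throughout: electronic energies in the gas phase, with barriers from the separated molecules. -8.0 kcal/mol: by so much this step's barrier moves from B3LYP/def2-SVP, 20.8 kcal/mol, to B3LYP-D3(BJ)/def2-SVP, 12.8 kcal/mol. In its class, 443 steps computed alike, the same change comes to -7.8 kcal/mol in the median and to between -9.4 kcal/mol and -6.3 kcal/mol in eight of ten: this step lies inside that span. In eight of ten or more of these steps the class's median, added to the barrier at B3LYP/def2-SVP, gave the barrier at B3LYP-D3(BJ)/def2-SVP to within 1.6 kcal/mol: on a next step of the class computed alike allow for that much. For this step too the sum came within the allowance: 13.0 kcal/mol, 0.2 kcal/mol from its barrier at B3LYP-D3(BJ)/def2-SVP.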